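`O=[N+]([O-])c1ccc2[c:7]([C:3](=[O:9])[O-:6])[n:2][o:1][c:4]2c1`

The discussion here concerns one computed step, and it starts from the drawing. The reactant is a fused bicycle in which a five-membered ring shares an edge with a benzene ring. The carboxylate group, made of C3, O6 and O9, stands on C7 of the five-membered ring. C7 is bonded to N2, N2 is bonded to O1, and O1 is bonded to C4, a carbon of the benzene ring. The nitro group stands on the benzene ring as well, with one ring carbon between its point of attachment and C4. The formal negative charge of the carboxylate group is drawn on O6. The reaction as drawn is `O=[N+]([O-])c1ccc2[c:7]([C:3](=[O:9])[O-:6])[n:2][o:1][c:4]2c1>>[O:9]=[C:3]=[O:6].O=[N+]([O-])c1ccc([C:7]#[N:2])[c:4]([O-:1])c1`. As drawn, from left to right, this step is a Kemp decarboxylation, in which a 1,2-benzisoxazole-3-carboxylate loses carbon dioxide in one step as the N-O bond breaks.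

Setting the two sides of the drawing against each other, two bonds break: C3-C7 and N2-O1. C3, O6 and O9 make up the carbon dioxide. C7 and N2 stay bonded to each other and make up the cyano group of the second product. O1 stays on C4 and now bears the formal negative charge. The nitro group appears unchanged on both sides. The breaking bonds therefore sit on two neighbouring atoms, C7 and N2.

The energy of the path and the place of its saddle point belong to the calculation. Energies are given in electronic energy at B3LYP-D3(BJ)/ma-def2-SVP (with p functions on hydrogen) in a conductor-like polarizable continuum model of acetonitrile, unless something else is named, and a barrier is counted from the minimum at the reactant end of the path; the geometries were optimised in that medium too. Bond orders are Wiberg bond orders in the IAO basis. The path has a single stage.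

The bonds to watch along the path are C3-C7 and N2-O1. 4% into the stretch of the path in which the bonds change, the electronic energy at B3LYP-D3(BJ)/ma-def2-SVP (with p functions on hydrogen) in a conductor-like polarizable continuum model of acetonitrile stands at 4.4 kcal/mol above the minimum at the reactant end of the path; C3-C7 is 1.57 Å long (bond order 0.86), N2-O1 is 1.49 Å long (0.96).

Where does the transition state lie on this stretch? The transition state lies at 54% of the stretch of the path in which the bonds change. How far have the two breaking bonds moved there? The two breaking bonds have made 55% of their change in bond order at the transition state, on average: by that measure (under 40% early, over 60% late) it is central; where it lies on the way, in per cent of the stretch, is another measure. How high is the climb to it? The calculation gives a 19.2 kcal/mol barrier in electronic energy above the minimum at the reactant end of the path at B3LYP-D3(BJ)/ma-def2-SVP (with p functions on hydrogen) in a conductor-like polarizable continuum model of acetonitrile. Beside it stands a 26.9 kcal/mol barrier in electronic energy above the minimum at the reactant end of the path at ωB97M-V/def2-TZVP//B3LYP-D3(BJ)/ma-def2-SVP (with p functions on hydrogen) in a conductor-like polarizable continuum model of acetonitrile.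

The same two bonds, C3-C7 and N2-O1, come up again on the other side of the transition state. 74% into the stretch of the path in which the bonds change, the electronic energy at B3LYP-D3(BJ)/ma-def2-SVP (with p functions on hydrogen) in a conductor-like polarizable continuum model of acetonitrile stands at 14.8 kcal/mol above the minimum at the reactant end of the path; C3-C7 is 2.01 Å long (bond order 0.25), N2-O1 is 2.26 Å long (0.16).

At 74% of that stretch the path is not yet at its end: the energy there lies 41.0 kcal/mol above the minimum at the product end of the path. The step has a -26.2 kcal/mol reaction energy in electronic energy between the minima at the two ends of the path at B3LYP-D3(BJ)/ma-def2-SVP (with p functions on hydrogen) in a conductor-like polarizable continuum model of acetonitrile.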